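A: In the reactant `[H]/N=C(\N)[N:8](C)[CH2:6][CH2:1]C`, C6 is bonded to N8, and N8 also carries a methyl group and the guanidine carbon. Next to C6 stands C1, a methylene carbon that ends the chain with a methyl group. H6 is one of the two hydrogens on C6.

B: And the step as drawn?

A: It is drawn as `[H]/N=C(\N)[N:8](C)[CH2:6][CH2:1]C>>[H]/N=C(N)/[N+:8](C)=[C-:6]/[H].C[CH3:1]`. On the product side stand ethane, `CC`, and `[H]/[C-:6]=[N+:8](C)/C(N)=N/[H]`, which has a formal plus charge on N8 and a formal minus charge on C6.

B: Which bonds change?

A: C1-H6 forms. C6-H6 breaks, and C6-C1 breaks. C6-N8 rises to a double bond.

B: What shape does the saddle point have, and where was it found?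

A: Three of the four named atoms form a ring at the saddle point, and a bond that changes lies outside that ring. The saddle point and the minima on both sides were optimised at B3LYP-D3(BJ)/def2-SVP in the gas phase. Every other level is a single point on those geometries.

B: Then the open questions are these. What does the dispersion term contribute to the barrier? How far does the barrier differ from level to level? How high is it at each level? What is the reaction energy?

A: First the convention: unless something else is named, an energy here is an electronic energy at B3LYP-D3(BJ)/def2-SVP in the gas phase, and a barrier is counted from the minimum at the reactant end of the path. Now the shifts, starting with the dispersion term: at B3LYP-D3(BJ)/def2-SVP, in electronic energy, the D3(BJ) dispersion term moves the barrier, counted from the minimum at the reactant end of the path, by 0.5 kcal/mol, which counts as about the same.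

B: And ωB97M-V/def2-TZVP?

A: Set against B3LYP-D3(BJ)/def2-SVP, ωB97M-V/def2-TZVP//B3LYP-D3(BJ)/def2-SVP raises the barrier, counted from the minimum at the reactant end of the path, by 5.7 kcal/mol, both in electronic energy in the gas phase.

B: Now the barriers themselves, in that order of levels.

A: In the calculation, the barrier in electronic energy above the minimum at the reactant end of the path in the gas phase, always with the saddle point and the minima on both sides as optimised at B3LYP-D3(BJ)/def2-SVP, comes to 73.8 kcal/mol at B3LYP-D3(BJ)/def2-SVP, 73.3 kcal/mol at B3LYP/def2-SVP and 79.5 kcal/mol at ωB97M-V/def2-TZVP.

B: And the reaction energies, in the same order?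

A: The geometry's own level has a reaction energy of 49.7 kcal/mol in electronic energy between the minima at the two ends of the path at B3LYP-D3(BJ)/def2-SVP in the gas phase. Next comes a reaction energy of 48.7 kcal/mol in electronic energy between the minima at the two ends of the path at B3LYP/def2-SVP//B3LYP-D3(BJ)/def2-SVP in the gas phase. The last of the three is a reaction energy of 50.0 kcal/mol in electronic energy between the minima at the two ends of the path at ωB97M-V/def2-TZVP//B3LYP-D3(BJ)/def2-SVP in the gas phase.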